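`C=C(c1ccc(C(F)(F)F)cc1)/[CH:9]=[CH:4]\[CH:7]=[CH:6]/[CH3:1]>>C=C(c1ccc(C(F)(F)F)cc1)[CH2:9]/[CH:4]=[CH:7]\[CH:6]=[CH2:1]`

`C=C(Cc1ccccc1)/[CH:9]=[CH:4]\[CH:7]=[CH:6]/[CH3:1]>>C=C(Cc1ccccc1)[CH2:9]/[CH:4]=[CH:7]\[CH:6]=[CH2:1]`

Read from left to right, both reactions drawn here are of one class: each is a [1,5]-sigmatropic hydrogen shift.

The single change between the two structures is the group on the branching carbon, the unlabelled alkene carbon that also carries a terminal methylene. The 4-(trifluoromethyl)phenyl member has a phenyl ring bonded straight to that carbon, with a trifluoromethyl group at the ring position opposite the attachment. The benzyl member has a methylene on that carbon, and an unsubstituted phenyl ring on the methylene. Everything else is drawn alike.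

Each reactant is an open seven-carbon chain with three carbon-carbon double bonds, and a methyl carbon, C1, at the other end from the terminal methylene. The reacting part is the same in both members. H1-C1 breaks and H1-C9 forms. C4-C9 drops to a single bond, and so does C6-C7. C7-C4 rises to a double bond, and so does C1-C6.

Where the changed group stands: next to C9, an atom that gains a bond. The branching carbon is bonded to C9 and, as drawn, gains no bond and loses none.

In each product the branching carbon still has its terminal methylene and its group. C9 is now a methylene carbon, linking the branching carbon to a four-carbon chain with two double bonds, running from C4 to a methylene end at C1.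

The geometries come from B3LYP-D3(BJ)/def2-SVP for both kinds of energy, the harmonic frequencies from the same level; two barriers that lie 1.0 kcal/mol or less apart count as too close to call; both members' barriers are counted from the reactant at its lowest located minimum; the numbers compared are barriers at B3LYP-D3(BJ)/def2-SVP in the gas phase; to get the zero-point-corrected energy, the harmonic vibrations' zero-point energy is added to the electronic energy.

For the 4-(trifluoromethyl)phenyl member the barrier in electronic energy is 37.9 kcal/mol, for the benzyl member it is 37.0 kcal/mol; the gap, 0.9 kcal/mol, is too close to call.

In the zero-point-corrected energy the calculation gives 35.1 kcal/mol for the 4-(trifluoromethyl)phenyl member and 33.8 kcal/mol for the benzyl member; the gap is 1.3 kcal/mol, and the lower barrier is the benzyl member's.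

Going from electronic energy to the zero-point-corrected energy, the barrier of the 4-(trifluoromethyl)phenyl member moves by -2.8 kcal/mol, that of the benzyl member by -3.2 kcal/mol: the gap (the benzyl member's barrier less the 4-(trifluoromethyl)phenyl member's) goes from -0.9 kcal/mol to -1.3 kcal/mol and so moves by 0.4 kcal/mol.

Among 146 counted pairs that 105 reactions of the class form, the same change of the kind of energy moves a barrier by 3.0 kcal/mol in the median and a pair's gap by 0.1 kcal/mol, sizes without sign; eight of ten gaps move by 0.2 kcal/mol or less; of the 58 pairs whose gap is called in electronic energy, the order in the zero-point-corrected energy is the same in 56, the reverse in none and too close to call in 2; the count takes in this pair too.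

If a further pair of this class is in question, the gap in the zero-point-corrected energy is estimated as the gap in electronic energy, plus or minus 0.2 kcal/mol in eight cases of ten; the barriers themselves move at least twice as far: 3.0 kcal/mol in the median against 0.1 kcal/mol; these numbers are on the change of the kind of energy alone, not on how true the harmonic treatment is.

With 0.4 kcal/mol, the move of this pair's gap lies beyond the allowance of 0.2 kcal/mol; in electronic energy the two are too close to call; in the zero-point-corrected energy the benzyl member has the lower barrier.

How often such an estimate holds was counted on some computed cases of the class; for further cases it may hold less often.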